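`CO[C:3]1=[N:5][C@H:9]([N+](=O)[O-])[CH2:6]1>>CO[C:3](/[N:5]=[CH:9]/[N+](=O)[O-])=[CH2:6]`

`CO[C:3]1=[N:5][C@H:9](C2OCCO2)[CH2:6]1>>CO[C:3](/[N:5]=[CH:9]/C1OCCO1)=[CH2:6]`

One class holds both reactions shown: taken from left to right as drawn, either one is a four-electron ring opening of a 1-azetine.

The single change between the two structures is the group on C9: a nitro group in the nitro member, a 1,3-dioxolan-2-yl group in the 1,3-dioxolan-2-yl member, attached through the ring carbon that stands between its two oxygens. On the left-hand side of each reaction stands a four-membered ring of C3, N5, C9 and C6, with a double bond between C3 and N5 and a stereocentre at C9. On the right-hand side stands an open chain, running from the terminal methylene carbon C6 through C3 and N5 to C9. The two reactions share their bond changes. C6-C9 is lost, and with it the ring. C6-C3 rises to a double bond, N5-C9 rises to a double bond, and C3-N5 drops to a single bond. The stereocentre is gone on the right-hand side, where C9 carries one hydrogen, the changed group and the double bond to N5. On each side of both reactions the changed group is bonded directly to C9, an atom whose bonds change. N5 is next but one to the group on both sides; C6 is next but one on the left-hand side and at the opposite end of the chain on the right-hand side.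

A reaction energy is, for both members, the difference between the reactant and the product, each at its lowest located minimum, left-hand side subtracted from right-hand side; the same structures, optimised at B3LYP-D3(BJ)/def2-SVP, are used for both kinds of energy, and the harmonic frequencies come from that level; a difference of 1.0 kcal/mol or less is too close to call; above that, the lower reaction energy is the more negative or less positive one; neither the level nor the medium changes: each number is a reaction energy at B3LYP-D3(BJ)/def2-SVP in the gas phase; free energy is meant at 298.15 K, with each molecule as an ideal gas at 1 atm. The nitro member's reaction energy in electronic energy amounts to 3.3 kcal/mol, the 1,3-dioxolan-2-yl member's to 4.5 kcal/mol; the nitro member's reaction energy is the lower of the two, by 1.2 kcal/mol. For the reaction energy in free energy the calculation returns 1.4 kcal/mol for the nitro member and 2.5 kcal/mol for the 1,3-dioxolan-2-yl member; the nitro member's reaction energy is the lower of the two, by 1.1 kcal/mol. Run the 1,3-dioxolan-2-yl member's reaction forwards and the nitro member's backwards, on paper: the energy of that exchange is the 1,3-dioxolan-2-yl member's reaction energy less the nitro member's. The step from electronic energy to free energy changes the reaction energy of the nitro member by -1.9 kcal/mol and that of the 1,3-dioxolan-2-yl member by -2.0 kcal/mol; the difference between the two changes by 0.1 kcal/mol, from +1.2 kcal/mol to +1.1 kcal/mol. In this class, where 313 pairs of 264 reactions are counted, by size, reaction energies shift by 1.5 kcal/mol in the median and differences change by 0.4 kcal/mol; eight in ten differences change by no more than 1.0 kcal/mol; of 232 pairs with a lower member in electronic energy, that member is still the lower in free energy in 198, the other one in none, and the call is too close in 34; that count includes this pair. On a further pair from this class, estimate the difference in free energy by the one in electronic energy; eight times out of ten the two lie within 1.0 kcal/mol; of the 232 ranked pairs the ranking survives in 198; the 0.4 kcal/mol of a difference compares with 1.5 kcal/mol for a reaction energy on its own: at least double; the accuracy of the harmonic treatment is not what these counts test. For this pair the rule is off by 0.1 kcal/mol, a miss within the 1.0 kcal/mol that covers eight pairs in ten; the ranking is the same both times: the nitro member lies lower in electronic energy and in free energy.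

How often such an estimate holds was counted on some computed cases of the class; for further cases it may hold less often.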